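The reactant `C[NH:4][NH:6][CH2:8][C:7](C)=O` is a chain. At one end stands N4, which bears a methyl group and the hydrogen H4. N4 is bonded to N6, which carries a hydrogen of its own, and N6 is bonded to the methylene carbon C8. C8 is joined to the carbonyl carbon C7, and C7 bears an oxygen and a methyl group.

Which bonds must change? The labelled reaction is `C[C:7](=O)[CH2:8][NH:6][NH:4]C>>C/[N:4]=[NH+:6]/[CH2-:8].C[CH:7]=O`. N4-H4 breaks, C8-C7 breaks, and C7-H4 forms. The fragments are acetaldehyde, `C[CH:7]=O`, and `[CH2-:8]/[NH+:6]=[N:4]/C`, drawn with a negative formal charge on C8 and a positive one on N6. N6-N4, single in the reactant, rises to a double bond as drawn. The reacting atoms H4, N4, N6, C8 and C7 form a ring of five atoms at the transition state.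

What would one expect from the structures alone? The forecaster reasoned that a ring of this size is a tight route for a moving hydrogen and that this should add to the cost. It reasoned that the hydrogen would have to travel toward the carbonyl carbon with its bonding pair, and that the electrons of the carbon-carbon bond would be pushed onto C8. The forecaster judged a charge-separated fragment without a medium around it to be very costly, so the step was expected to run strongly uphill and the transition state was expected to be late. The forecaster thought that the carbon-carbon bond would give way only once C7 had begun to accept the hydrogen, so C7-H4 should change before C8-C7. The forecaster pictured a single saddle with the path running in two stages. From these considerations it expected a very high barrier.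

Two conventions are needed for what comes next. On energies, barriers are counted from the minimum at the reactant end of the path; unless something else is named they are given in electronic energy, in the gas phase, at B3LYP-D3(BJ)/def2-SVP. On bonds, by bond order is meant the Wiberg bond order in the IAO basis.

How high is the climb? At the level of the path the calculation gives a barrier of 58.7 kcal/mol in electronic energy above the minimum at the reactant end of the path at B3LYP-D3(BJ)/def2-SVP in the gas phase. A single-point energy on the same geometry yields a barrier of 67.2 kcal/mol in electronic energy above the minimum at the reactant end of the path at ωB97M-V/def2-TZVP//B3LYP-D3(BJ)/def2-SVP in the gas phase. As for the height, the blind forecast of 60.0 kcal/mol for the barrier in electronic energy above the minimum at the reactant end of the path at B3LYP-D3(BJ)/def2-SVP in the gas phase came out 1.3 kcal/mol too high, which counts as a hit.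

Where on the path does the top stand? Within the computed path, the transition state lies at 38% of the stretch of the path in which the bonds change. The blind forecast that the transition state would be late holds: judged by how far the bond changes have come, the transition state is late.

Where do the three bonds stand around the middle of the stretch? The things to look at are which partner H4 is attached to and what is left between C8 and C7: 51% into the stretch of the path in which the bonds change, the electronic energy at B3LYP-D3(BJ)/def2-SVP in the gas phase stands at 56.9 kcal/mol above the minimum at the reactant end of the path; C7-H4 is 1.15 Å long (bond order 0.77), C8-C7 is 1.97 Å long (0.42), N4-H4 is 1.81 Å long (0.14).

In what sequence do the bonds go? For the hydrogen, N4-H4 is half changed at 28% of the stretch of the path in which the bonds change, and C7-H4 is half changed at 29% of that stretch. For the carbon skeleton, C8-C7 is half changed at 46% of that stretch. Now the sequence: the blind forecast that C7-H4 would change before C8-C7 along the path holds: along the path C7-H4 changes before C8-C7.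

Is there a break between the hydrogen shift and the cleavage? The forecast that the path would run in two stages does not hold: along the path the bonds change in one stage.

What remains to look at is the end of the stretch, where the distance between the two fragments and the energy of the pair can be read: 98% into the stretch of the path in which the bonds change, the electronic energy at B3LYP-D3(BJ)/def2-SVP in the gas phase stands at 43.5 kcal/mol above the minimum at the reactant end of the path; C7-H4 is 1.12 Å long (bond order 0.86), C8-C7 is 2.49 Å long (0.08), N4-H4 is 2.07 Å long (0.04).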